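The ring of atoms in which the bonds change can be traced through the labels of the reaction as drawn: `FC(F)(F)[C:4]#[N+:8][O-:6].CC(=O)/[CH:1]=[CH:9]/Cl>>CC(=O)[C@H:1]1[O:6][N:8]=[C:4](C(F)(F)F)[C@@H:9]1Cl`. As drawn, from left to right, this step is a 1,3-dipolar cycloaddition of a nitrile oxide to an alkene. At the saddle point the reacting atoms C4, N8, O6, C1 and C9 form a ring of five atoms, and the carbonyl of the acetyl group is s-cis to the reacting C1-C9 double bond. One molecule is the nitrile oxide `[O-:6][N+:8]#[C:4]C(F)(F)F`. Its carbon C4 carries a trifluoromethyl group and is joined by a triple bond to N8, which bears a formal positive charge; N8 is singly bonded to O6, which bears a formal negative charge. The other molecule is the alkene `CC(=O)/[CH:1]=[CH:9]/Cl`, drawn with its two substituents trans across the double bond between C1 and C9. C1 carries an acetyl group and one hydrogen; C9 carries a chlorine atom and one hydrogen. The acetyl group, the chlorine atom and the trifluoromethyl group stay on their carbons as drawn. Two bonds form in this step. C4-C9 forms between the carbon of the nitrile oxide and the chlorine-bearing carbon of the alkene, and O6-C1 forms between the oxygen of the nitrile oxide and the acetyl-bearing carbon. In the same step C4-N8 drops to a double bond and C9-C1 drops to a single bond. The product `CC(=O)[C@H:1]1[O:6][N:8]=[C:4](C(F)(F)F)[C@@H:9]1Cl` contains a new five-membered ring of one oxygen, one nitrogen and three carbons. N8 and O6 bear no formal charge in it, and C1 and C9 are drawn as stereocentres. In this class two molecules meet at the saddle point; level, geometries and harmonic frequencies: B3LYP-D3(BJ)/def2-SVP, gas phase; both barriers count from the separated molecules. Vibrations keep half a quantum each even at absolute zero: the zero-point energy; its change on the way to the saddle point goes into the barrier. A correction of +0.6 kcal/mol leads from 6.1 kcal/mol in electronic energy to 6.7 kcal/mol with zero-point energy. 1,460 reactions of the class are counted: their median correction is +0.8 kcal/mol, and four of five run from +0.2 kcal/mol to +1.2 kcal/mol. A margin of 0.6 kcal/mol around the electronic barrier plus 0.8 kcal/mol took in at least four in five of these reactions: keep it for a further reaction. This reaction's own sum, 6.9 kcal/mol, misses the computed 6.7 kcal/mol by 0.2 kcal/mol: inside the margin.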